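`CO[B:8](OC)[CH2:9][C:2]#[C:3]C.[CH2:4]=[O:1]>>CO[B:8](OC)[O:1][CH2:4][C:3](C)=[C:2]=[CH2:9]`

`CO[B:8](OC)[CH2:9][C:2]#[C:3]C.C[CH:4]=[O:1]>>CO[B:8](OC)[O:1][C@H:4](C)[C:3](C)=[C:2]=[CH2:9]`

The pair shown is made of two reactions of a single class: each time, from left to right as drawn, a propargylboration of an aldehyde, in which the far end of the triple bond takes the carbonyl carbon over a ring of six.

The boron partner is the same in both: an alkyne whose C9 methylene carries boron B8 with its two methoxy groups, and C9 is bonded to C2 of the triple bond C3-C2. In the hydrogen member the left-hand side pairs this molecule with formaldehyde, in the methyl member with acetaldehyde; each carbonyl group is made of C4 and O1. The right-hand side of each reaction is one molecule, an allene running from C3 through C2 to C9, with C3 joined to C4, C4 to O1 and O1 to B8. The right-hand side has the new bonds C3-C4 and B8-O1, and C9-B8 is gone. Along the chain, C3-C2 drops to a double bond and C2-C9 rises to a double bond, while O1-C4 drops to a single bond. The one group changed sits directly on C4, an atom whose bonds change. In the hydrogen member C4 carries two hydrogens on the left-hand side and keeps them on the right-hand side. In the methyl member a methyl group takes the place of one of those hydrogens, on both sides.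

Either member's reaction energy is a difference between the separate, relaxed molecules of the two sides: right-hand side less left-hand side; which member has the lower, that is the more negative, reaction energy is said only for differences above 1.0 kcal/mol; the same structures, optimised at B3LYP-D3(BJ)/def2-SVP, are used for both kinds of energy, and the harmonic frequencies come from that level; what is compared throughout is the reaction energy at B3LYP-D3(BJ)/def2-SVP in the gas phase; the conditions behind a free energy are an ideal gas at 1 atm for each molecule, and 298.15 K; both reactions join two molecules into one; the entropy lost with the free motion of two molecules enters only the free energy, with a plus sign.

In electronic energy the hydrogen member shows a reaction energy of -50.3 kcal/mol, the methyl member one of -44.5 kcal/mol: the hydrogen member is lower in reaction energy by 5.8 kcal/mol.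

Taken in free energy, the reaction energy is -34.4 kcal/mol in the hydrogen member's case and -28.1 kcal/mol in the methyl member's; the hydrogen member's reaction energy is the lower of the two, by 6.3 kcal/mol.

On paper, the methyl member's reaction forwards and the hydrogen member's backwards add up to an exchange, whose energy is the methyl member's reaction energy less the hydrogen member's.

The hydrogen member's reaction energy shifts by +15.9 kcal/mol between electronic energy and free energy; the methyl member's shifts by +16.4 kcal/mol; that takes the difference from +5.8 kcal/mol to +6.3 kcal/mol: a change of 0.5 kcal/mol.

For this class the count runs over 37 pairs, which draw on 41 reactions: one reaction energy shifts by 16.4 kcal/mol and a pair's difference by 1.0 kcal/mol (median sizes); in eight pairs out of ten the difference changes by 1.3 kcal/mol at most; of 26 pairs with a lower member in electronic energy, that member is still the lower in free energy in 23, the other one in none, and the call is too close in 3; this pair was itself counted for the class.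

Looking ahead to the next pair of this class, take the difference in free energy to be its value in electronic energy: within 1.3 kcal/mol of that value eight times out of ten; the lower member stays the lower in 23 of 26 pairs that can be ranked; single reaction energies are shifted at least twice as much, 16.4 kcal/mol against 1.0 kcal/mol in the median; the counts compare one setting with the other and give no verdict on the harmonic treatment.

The rule, applied to this pair, misses by 0.5 kcal/mol, within the 1.3 kcal/mol allowed; and the hydrogen member keeps the lower reaction energy from electronic energy to free energy.

How often such an estimate holds was counted on some computed cases of the class; for further cases it may hold less often.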